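The reactant end of the path holds two molecules, and the step as drawn is `C=C[C:8]([CH:1]=[CH2:7])=[O:2].CO[C:9](OC)=[CH2:4]>>C=C[C:8]1=[CH:1][CH2:7][CH2:4][C:9](OC)(OC)[O:2]1`. One molecule, `C=C[C:8](=[O:2])[CH:1]=[CH2:7]`, is a ketone: its carbonyl carbon C8 carries the oxygen O2 and two vinyl groups, and one of these groups, made up of C1 and its terminal methylene carbon C7, takes part in the reaction while the other stays as a vinyl substituent. The other molecule, `[CH2:4]=[C:9](OC)OC`, has a carbon C9 that bears two methoxy groups and a double bond to the methylene carbon C4. The step drawn here, read from left to right, is a hetero-Diels-Alder reaction of a heterodiene with an alkene. The four atoms O2, C8, C1 and C7 make up the heterodiene, and C4 and C9 make up the alkene. Two bonds form: C7-C4 links the terminal carbons of the two molecules, and O2-C9 links the carbonyl oxygen to the carbon that bears the methoxy groups. The drawn product, `C=C[C:8]1=[CH:1][CH2:7][CH2:4][C:9](OC)(OC)[O:2]1`, contains a six-membered ring. Both methoxy groups remain on C9 there, and the ring oxygen O2 stands between C9 and C8. Inside the heterodiene C1-C8 rises to a double bond, C7-C1 drops to a single bond, and C8-O2 drops to a single bond; in the alkene C4-C9 drops to a single bond.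

Reading the path needs two conventions. Energies are given in electronic energy at B3LYP-D3(BJ)/def2-SVP in the gas phase and a barrier is counted from the complex of the two partners, unless something else is named. By bond order is meant the Wiberg bond order in the IAO basis. On the climb, the atoms to watch are C7 and C4 at one new bond and O2 and C9 at the other. Once 24% of the stretch of the path in which the bonds change lies behind, the electronic energy at B3LYP-D3(BJ)/def2-SVP in the gas phase has come to 9.8 kcal/mol above the complex of the two partners; C7-C4 measures 2.06 Å (bond order 0.44), O2-C9 measures 2.79 Å (0.06).

Where does the transition state lie? The transition state lies at 27% of the stretch of the path in which the bonds change. The climb to that saddle point comes out as a 9.9 kcal/mol barrier above the complex of the two partners, in electronic energy at B3LYP-D3(BJ)/def2-SVP in the gas phase. Beside it stands a 15.4 kcal/mol barrier above the complex of the two partners, in electronic energy at ωB97M-V/def2-TZVP//B3LYP-D3(BJ)/def2-SVP in the gas phase. Which of the two new bonds has come further at the transition state? At the transition state, O2-C9 is less advanced than C7-C4. How far have the two come on average, and what does this make of the transition state? At the transition state the two forming bonds stand, on average, at 28% of their change in bond order; under 40% counts as early and over 60% as late, so it is early; the per cent of the stretch measures something else, the place on the way.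

Do C7-C4 and O2-C9 change together or one after the other? Along the path O2-C9 lags behind C7-C4. At which points of the stretch do they reach the midpoint of their change? C7-C4 reaches half of its change at 27% of the stretch of the path in which the bonds change, and O2-C9 reaches half of its change at 77% of that stretch. The path runs in one stage.

Beyond the saddle point, the atoms to watch are O2 and C9. Once 75% of the stretch of the path in which the bonds change lies behind, the electronic energy at B3LYP-D3(BJ)/def2-SVP in the gas phase has come to 7.3 kcal/mol below the complex of the two partners; C7-C4 measures 1.55 Å (bond order 0.97), O2-C9 measures 2.00 Å (0.43). The point at 75% of that stretch is not the path's end: its energy stands 23.5 kcal/mol above the minimum at the product end of the path. The calculation gives a reaction energy of -30.8 kcal/mol between the minima at the two ends of the path, in electronic energy at B3LYP-D3(BJ)/def2-SVP in the gas phase.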